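Look at the labels in `C[CH:9]([OH:5])[N:6](O)[C:2](=O)O>>C/[CH:9]=[N:6]/O.O=[C:2](O)[OH:5]`: which bonds have to be made and broken? The bonds that change in this step: a carbon-oxygen bond forms, a carbon-nitrogen bond breaks, a carbon-oxygen bond breaks and a carbon-nitrogen single bond becomes a double bond; the members of its class, steps that start from one molecule, drawn from two public data sets and recomputed here, share this pattern. In the steps of one class the same bonds change and the same ones share an atom; the members have at most 10 non-hydrogen atoms.

By label, then: C2-O5 forms, N6-C2 breaks, C9-O5 breaks, and C9-N6 rises to a double bond. What do you start from? You start from one open-chain molecule. C9 carries a methyl group, a hydrogen, the hydroxyl oxygen O5 and N6. N6 has three single bonds, to C9, to C2 and to a hydroxyl oxygen of its own. And C2? It is a carboxyl carbon: besides N6 it bears a carbonyl oxygen and a hydroxyl group. How far apart are O5 and C2 in the drawing? They are three bonds apart, through C9 and N6. The reacting atoms are C2, O5, C9 and N6, and at the saddle point they form a ring of four atoms. What comes out? You get two molecules. One is the oxime of acetaldehyde, with its new double bond between C9 and N6: C9 now bears the methyl group and a hydrogen, N6 a hydroxyl oxygen. The other is carbonic acid, in which C2 has O5 as its third oxygen.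

Both barriers count from the minimum at the reactant end of the path, at B3LYP-D3(BJ)/def2-SVP in the gas phase, with geometries and harmonic frequencies of that level; in this class one molecule passes through the saddle point. The energy that vibrations keep at absolute zero, the zero-point energy, differs between starting point and saddle point: that difference is added to the electronic barrier. This step's barrier goes from 56.6 kcal/mol in electronic energy to 54.0 kcal/mol with zero-point energy: by -2.6 kcal/mol. -3.2 kcal/mol is the median correction over 134 of the class's steps, and -4.0 kcal/mol to -2.3 kcal/mol holds four in five of them; the step told here lies inside that range. With only the electronic barrier of a further step in hand: take off 3.2 kcal/mol, keep 0.9 kcal/mol as margin; at least four of five counted steps lay inside. Here: 53.4 kcal/mol with the median correction, 54.0 kcal/mol by the calculation: 0.6 kcal/mol apart, inside the margin.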